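A: The first thought on seeing `N#CC[C:4]1=[CH:9][C:5](=O)[C@H:3]1F>>N#CC/[C:4]([CH:9]=[C:5]=O)=[CH:3]/F` went to the four-membered ring on the left.

B: The forecaster's thought, from the structures alone?

A: Yes. The forecaster thought of that ring as something that should unravel at the bond between the carbonyl carbon and the fluorine-bearing carbon.

B: Walk me round the ring.

A: C4 carries the cyanomethyl group and is doubly bonded to C9. C9 is joined to C5, the carbonyl carbon. C5 is joined to C3, which carries the fluorine and is bonded to C4 as well. Going to the right-hand side, C5-C3 breaks, C5-C9 rises to a double bond, C4-C3 rises to a double bond and C9-C4 drops to a single bond.

As drawn, from left to right, this step is an electrocyclic ring opening of a cyclobutenone to a vinylketene.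

B: What did the forecaster expect the two substituents to do to the barrier?

A: The forecaster reasoned that a fluorine on C3 rotating outward would lower the barrier against the unsubstituted ring, but mistook the direction of rotation: the drawn product has the fluorine cis to the ketene group, so here it rotates inward. The forecaster assumed that the cyanomethyl group on C4 would be a spectator, since it stands one atom away from the breaking bond.

B: And what was the transition state expected to look like?

A: The forecaster pictured C5-C3 stretched but still unsevered there. It reasoned that the termini would have rotated only partway. The ring should still need substantial twisting before the new pi bonds form. The forecaster concluded that the transition state should be central.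

B: Now the calculation. What kind of path does it have?

A: The saddle point has a single imaginary frequency of 657i cm-1, and the path has a single stage.

B: How long is the breaking bond?

A: The optimised structures have C5-C3 measuring 1.57 Å at the reactant end of the path and C5-C3 measuring 2.09 Å at the transition state. The forecast of 2.12 Å for C5-C3 is 0.03 Å longer than the calculated value and counts as a hit.

B: What about the electrons at the two ends of that bond?

A: For those we need a convention: the charges are IAO charges and the bond orders are of Wiberg's kind, in the IAO basis, at B3LYP-D3(BJ)/def2-SVP. The calculation assigns 0.36 e on C5 at the reactant end of the path and 0.40 e on C5 at the transition state. The other end of the bond carries 0.13 e on C3 at the reactant end of the path and 0.06 e on C3 at the transition state.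

B: And how far have the four changing bonds come?

A: The saddle point has a bond order of 0.41 for C5-C3 and a bond order of 1.33 for C5-C9. The remaining pair stand at a bond order of 1.29 for C4-C3 and a bond order of 1.40 for C9-C4. C5-C3 has covered 57% of the way to its product bond order.

B: Where on the path does the transition state sit, then?

A: The blind forecast that the transition state would be central holds: the transition state is central.

B: That leaves the energies. What is the convention for them?

A: Unless something else is named, an energy here is an electronic energy at ωB97M-V/def2-TZVP on geometries from B3LYP-D3(BJ)/def2-SVP in the gas phase, and a barrier is counted from the reactant at its lowest located minimum. Between the two sides of the drawing, the calculation yields a reaction energy of -3.7 kcal/mol in electronic energy between the separate, relaxed molecules of the two sides at ωB97M-V/def2-TZVP//B3LYP-D3(BJ)/def2-SVP in the gas phase.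

B: And how high is the transition state?

A: Its height comes out as a barrier of 37.8 kcal/mol in electronic energy above the reactant at its lowest located minimum at ωB97M-V/def2-TZVP//B3LYP-D3(BJ)/def2-SVP in the gas phase. The blind forecast of 27.0 kcal/mol for the barrier in electronic energy above the reactant at its lowest located minimum at ωB97M-V/def2-TZVP//B3LYP-D3(BJ)/def2-SVP in the gas phase lies 10.8 kcal/mol under the calculated value.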